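Groups straight off the drawing, for later me: `C[C:5]#[N+:2][C-:8](c1ccccc1F)[CH:3]=[C:7](C)[CH3:1]>>C/[CH:5]=[N:2]/[C:8](c1ccccc1F)=[CH:3]\[C:7](C)=[CH2:1]`. As drawn, from left to right, this step is a [1,6] shift of hydrogen from a methyl group, cis to the dipole on the far carbon of the vinyl group, to the nitrile carbon of a C-vinyl nitrile ylide, giving a 2-azatriene.

Left side, `C[C:5]#[N+:2][C-:8]([CH:3]=[C:7](C)[CH3:1])c1ccccc1F`. C5 carries a methyl group and has no hydrogen of its own; its two neighbours are that methyl carbon and N2, to which it is triple-bonded. N2 bears the formal plus charge. Its other neighbour, C8, bears the formal minus charge and carries a phenyl ring with fluorine ortho to the point of attachment. The third neighbour of C8 is C3, a vinyl carbon with one hydrogen, double-bonded to C7. C7 carries two methyl groups. One of these is C1, which holds H1 among its three hydrogens. Counting along the chain from C1 through C7, C3, C8 and N2 to C5 gives six atoms, with the donating carbon at one end and the receiving carbon at the other.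

Right side, `[CH2:1]=[C:7](C)/[CH:3]=[C:8](\[N:2]=[CH:5]\C)c1ccccc1F`, a neutral molecule with no formal charges on N2 or C8. H1 passes from C1 to C5: the H1-C1 bond breaks and the H1-C5 bond forms. C1-C7 rises to a double bond, and C1 is now a methylene end with two hydrogens. C7-C3 drops to a single bond. C3-C8 rises to a double bond. C5 now has three neighbours, the former H1 among them, and the link from C5 to N2 is drawn double.

No structure was relaxed in a solvent model: each such model acts on the gas-phase geometries as they are; as its zero a barrier has the reactant at its lowest located minimum; the level is B3LYP-D3(BJ)/def2-SVP throughout, and the kind of energy is electronic. For this step a barrier of 11.5 kcal/mol in the gas phase stands beside one of 11.6 kcal/mol in a conductor-like polarizable continuum model of toluene; that makes a shift of +0.1 kcal/mol. Across the 166 steps counted in this class, eight of ten shifts lie from +0.4 kcal/mol to +0.8 kcal/mol, around a median of +0.6 kcal/mol; this step, itself counted, lies below that span. Where a further step of this class comes in, the estimate of the barrier in the conductor-like model of toluene is the value in the gas phase plus 0.6 kcal/mol; the margin on that is 0.2 kcal/mol, the farthest that the span runs from its median; the margin speaks of the shift alone and leaves open whether the continuum model is right. Worked through for this step, 11.5 kcal/mol plus 0.6 kcal/mol equals 12.1 kcal/mol; in the conductor-like model of toluene the calculation finds 11.6 kcal/mol, so that 0.5 kcal/mol lies between the two, outside the margin; without the 0.6 kcal/mol of the rule the gap is 0.1 kcal/mol, the smaller of the two: here the 0.6 kcal/mol takes the estimate further off.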